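`CC(C)[C:6]#[N+:3][O-:9].CO[C:4]#[CH:5]>>CO[c:4]1[c:6](C(C)C)[n:3][o:9][cH:5]1`

`CC(C)[C:6]#[N+:3][O-:9].COC[C:4]#[CH:5]>>COC[c:4]1[c:6](C(C)C)[n:3][o:9][cH:5]1`

Read from left to right, both reactions drawn here are of one class: each is a 1,3-dipolar cycloaddition of a nitrile oxide to an alkyne.

The one change: the group on C4 is methoxy in the methoxy member and methoxymethyl in the methoxymethyl member, and every other atom in the two drawings is the same. In the methoxy member the ether oxygen sits directly on C4; in the methoxymethyl member a methylene carbon stands between C4 and that oxygen. The partner is the same in both: a nitrile oxide with the chain C6, N3, O9, a formal plus charge on N3, a formal minus charge on O9, and an isopropyl group on C6. The other molecule is a terminal alkyne, C4 triple-bonded to C5, with the hydrogen on C5. In both members two bonds form, C6-C4 and O9-C5, closing a ring through C4, C5, O9, N3 and C6. No bond breaks as drawn. C6-N3 drops to a double bond, and C4-C5 drops to a double bond. C4 is an atom that gains a bond, and the changed group stands directly on it. Each product is an isoxazole, a five-membered ring with O9 bonded to N3, carrying the isopropyl group on C6, the varied group on C4 and a hydrogen on C5.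

All barriers here are electronic energies in the gas phase; a barrier means, for both members, the height above the separated molecules; both levels are asked on one set of geometries, optimised at B3LYP-D3(BJ)/def2-SVP; a gap is called only where it is larger than 1.0 kcal/mol.

At B3LYP-D3(BJ)/def2-SVP the barrier is 9.8 kcal/mol for the methoxy member and 7.9 kcal/mol for the methoxymethyl member; the methoxymethyl member's is the lower by 1.9 kcal/mol.

At ωB97M-V/def2-TZVP the calculation gives 14.6 kcal/mol for the methoxy member and 13.0 kcal/mol for the methoxymethyl member; between the two lies a gap of 1.6 kcal/mol, the methoxymethyl member being the lower.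

Set against B3LYP-D3(BJ)/def2-SVP, ωB97M-V/def2-TZVP moves the methoxy member's barrier by +4.8 kcal/mol and the methoxymethyl member's by +5.1 kcal/mol; the methoxymethyl member's barrier less the methoxy member's makes a gap of -1.9 kcal/mol before the change and of -1.6 kcal/mol after, a move of 0.3 kcal/mol.

With 101 pairs of 82 reactions of this class counted, a barrier's move has a median size of 4.2 kcal/mol, a gap's move one of 0.3 kcal/mol, and eight of ten gaps move by no more than 0.8 kcal/mol; among the 51 pairs with a called gap at B3LYP-D3(BJ)/def2-SVP the order is the same at ωB97M-V/def2-TZVP for 43, the other way round for none and too close to call for 8; this pair is among those counted.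

With a further pair of the class in view, carry the gap over from B3LYP-D3(BJ)/def2-SVP to ωB97M-V/def2-TZVP unchanged and allow 0.8 kcal/mol, which covers eight cases of ten; the barriers themselves move at least twice as far: 4.2 kcal/mol in the median against 0.3 kcal/mol; these numbers leave aside how near either level comes to the truth.

Worked on this pair: a move of 0.3 kcal/mol, within the 0.8 kcal/mol that eight of ten keep; and the order stands: the lower barrier is the methoxymethyl member's at B3LYP-D3(BJ)/def2-SVP and at ωB97M-V/def2-TZVP.

How often such an estimate holds was counted on some computed cases of the class; for further cases it may hold less often.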